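`C[CH:6]=[N+:1]=[N-:3].C[C:9]([N+](=O)[O-])=[CH2:4]`

Five atoms make up the ring in which the bonds change: C6, N1, N3, C4 and C9, in that order around the loop. Three of them come from `CC=[N+]=[N-]`, diazoethane, and two from `C=C(C)[N+](=O)[O-]`, which carries a nitro group on its double bond.

Labelled, diazoethane is `C[CH:6]=[N+:1]=[N-:3]`. It is a chain of three atoms: C6 carries one methyl group and one hydrogen, N1 is the central nitrogen with the formal positive charge, and N3 is the terminal nitrogen with the formal negative charge.

Labelled, the other molecule is `C[C:9]([N+](=O)[O-])=[CH2:4]`. C9 and C4 are joined by a double bond. C4 is a methylene end with two hydrogens. C9 carries a methyl group and the nitro group, so it has no hydrogen at all.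

The whole change, as drawn, is `C[CH:6]=[N+:1]=[N-:3].C[C:9]([N+](=O)[O-])=[CH2:4]>>C[C@H:6]1[N:1]=[N:3][CH2:4][C@@:9]1(C)[N+](=O)[O-]`. Two bonds form and close the loop: C6-C9 forms between the diazo carbon and the carbon with the nitro group, and N3-C4 forms between the terminal nitrogen and the methylene end. In the same step C6-N1 drops to a single bond, and so does C9-C4.

The product is `C[C@H:6]1[N:1]=[N:3][CH2:4][C@@:9]1(C)[N+](=O)[O-]`, a five-membered ring with two neighbouring nitrogens, N1 and N3, joined by a double bond. The formal charges of the diazo unit are gone from it; the nitro group still has its own. C6 is now a ring carbon between N1 and C9, and it still holds its methyl group and its hydrogen. C4 is a ring methylene between N3 and C9. C9 is a ring carbon with no hydrogen, bonded to C6 and C4 and still holding the methyl group and the nitro group. So the two methyl-bearing ring carbons are neighbours, and both C6 and C9 are drawn as stereocentres.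

55 reactions that we have computed ourselves make up a card of this reaction's class: each, as drawn, a 1,3-dipolar cycloaddition of a diazo compound to an alkene, each with a path that joins its two ends; all of them are computed here along the path that bonds the substituted carbon of the alkene to the carbon end of the dipole, pair a diazo compound with a 1,1-disubstituted alkene, and vary in the group on the diazo carbon and in the second group on the carbon that bears a methyl group. Energies are electronic energies at ωB97M-V/def2-TZVP//B3LYP-D3(BJ)/def2-SVP in the gas phase; a barrier counts from the separated molecules. On the card the middle eight tenths of the barriers run from 13.5 kcal/mol to 24.3 kcal/mol, around a median of 18.8 kcal/mol. With each member left out in turn, the median of the others misses its barrier by 3.3 kcal/mol on the mean and comes within two kcal/mol for 47% of them. For this reaction the estimate, the median of the other members, is 19.0 kcal/mol. Computed for this reaction itself, the barrier is 8.8 kcal/mol. This barrier lies under the lower end of the span in which eight of ten of the card's barriers lie. The estimate missed by 10.2 kcal/mol, too high; that is larger than the card's mean error of 3.3 kcal/mol. At the saddle point, C6-C9: between 2.23 Å and 2.31 Å in eight of ten of the card's reactions, 2.27 Å by the card's estimate, 2.31 Å in the calculation; N3-C4: between 2.04 Å and 2.27 Å in eight of ten of the card's reactions, 2.13 Å by the card's estimate, 2.11 Å in the calculation. By how far its bonds have changed, this is an early transition state.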